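How much of the new bond exists at the top of the climb when the two ends of this open chain join?

The step is `CC(C)C[C-:7]([CH:9]=[CH2:4])[N+:2]#[C:6]C>>CC(C)C[C:7]1=[CH:9][CH2:4][C:6](C)=[N:2]1`.

The step drawn here, read from left to right, is a 1,5-electrocyclisation of a C-vinyl nitrile ylide.

What do the drawn structures hold? On the left, C7 carries the formal negative charge and bears an isobutyl group and the vinyl group made of C9 and C4. Its neighbour N2 carries the formal positive charge and is triply bonded to C6, and C6 bears a methyl group. The chain runs C4, C9, C7, N2, C6, with C4 as the methylene end of the vinyl group at one terminus and C6 at the other.

Which bonds have to change? One bond forms, C6-C4. C9-C4 drops to a single bond, N2-C6 drops to a double bond, and C7-C9 rises to a double bond. The product is a five-membered ring holding one nitrogen, with the isobutyl group and the methyl group each on a ring carbon. C7-N2 is drawn as a single bond on both sides; what happens to it along the path?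

The formal charges sit on C7 and N2, in the middle of the chain, and the new bond joins two other atoms. Do the atoms that meet change their charge on the way to the transition state? Bond orders are Wiberg bond orders in the IAO basis and charges are IAO charges, at B3LYP-D3(BJ)/def2-SVP. C6 has a charge of -0.04 e on C6 at the reactant end of the path and a charge of 0.05 e on C6 at the transition state. For C4 the pair is a charge of -0.31 e on C4 at the reactant end of the path and a charge of -0.32 e on C4 at the transition state.

How close have the two ends come at the saddle point? The optimised structure has C6-C4 measuring 2.44 Å, against C6-C4 measuring 1.51 Å at the product end of the path.

And how much bond is there at that distance? The new link shows a bond order of 0.32 for C6-C4 at the transition state, and C6-C4 has covered 25% of the way to its product bond order.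

What has become of the bonds along the chain? The saddle point shows a bond order of 1.32 for C7-C9, a bond order of 1.58 for C9-C4 and a bond order of 1.36 for C7-N2.

Where between the two ends of the path does that place the saddle point? In the calculation, the transition state is early, and the path runs in one stage.

How high is the climb to it? Here what follows is electronic energy at ωB97M-V/def2-TZVP on geometries from B3LYP-D3(BJ)/def2-SVP in the gas phase wherever nothing else is named, with each barrier counted from the reactant at its lowest located minimum. Reaching the saddle point costs a 10.0 kcal/mol barrier in electronic energy above the reactant at its lowest located minimum at ωB97M-V/def2-TZVP//B3LYP-D3(BJ)/def2-SVP in the gas phase.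

Where does the step end? Closing the ring comes with a reaction energy of -52.3 kcal/mol in electronic energy between the separate, relaxed molecules of the two sides at ωB97M-V/def2-TZVP//B3LYP-D3(BJ)/def2-SVP in the gas phase.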